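`O=c1o[cH:1][cH:3][cH:8][c:5]1C(F)(F)F.FC(F)(F)[C:6]#[CH:2]>>O=C1O[C@@H:1]2[CH:3]=[CH:8][C@@:5]1(C(F)(F)F)[C:6](C(F)(F)F)=[CH:2]2`

`O=c1o[cH:1][cH:3][cH:8][c:5]1C(F)(F)F.[CH:6]#[CH:2]>>O=C1O[C@H:1]2[CH:3]=[CH:8][C@:5]1(C(F)(F)F)[CH:6]=[CH:2]2`

Read from left to right, both reactions drawn here are of one class: each is a Diels-Alder reaction of a 2-pyrone with an alkyne.

Same in both reactions: the pyrone, `O=c1o[cH:1][cH:3][cH:8][c:5]1C(F)(F)F`. Going round its six-membered ring: the ring oxygen, C1, C3, C8, C5, then the carbonyl carbon, which closes back onto the ring oxygen. C1, C3 and C8 each carry a hydrogen, and C5 carries a trifluoromethyl group. The diene is the run of four carbons from C1 to C5, drawn with double bonds at C3-C1 and C5-C8.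

The partners are alkynes with C6 and C2 as the triple-bonded carbons. For the trifluoromethyl member it is `FC(F)(F)[C:6]#[CH:2]`, and for the hydrogen member it is acetylene, `[CH:6]#[CH:2]`.

Bond changes, the same for both members: two bonds form, C5-C6 and C1-C2, and nothing breaks as drawn. C3-C1 and C5-C8 drop to single bonds, C8-C3 rises to a double bond, and C6-C2 drops to a double bond.

The one group that changes is on C6: a trifluoromethyl group in the trifluoromethyl member, a hydrogen in the hydrogen member. So it sits directly on a reacting atom, one that gains a bond. C2 carries a hydrogen in both.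

Products: `O=C1O[C@@H:1]2[CH:3]=[CH:8][C@@:5]1(C(F)(F)F)[C:6](C(F)(F)F)=[CH:2]2` for the trifluoromethyl member and `O=C1O[C@H:1]2[CH:3]=[CH:8][C@:5]1(C(F)(F)F)[CH:6]=[CH:2]2` for the hydrogen member. Each is a bridged bicyclic lactone with C1 and C5 as bridgeheads. Three bridges join them: the ring oxygen with the carbonyl carbon, C3 with C8, and C2 with C6.

Two barriers that lie 1.0 kcal/mol or less apart count as too close to call; the geometries come from B3LYP-D3(BJ)/def2-SVP for both levels; the numbers compared are electronic energies in the gas phase; for either member a barrier is the height above the separated molecules.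

The barriers at B3LYP-D3(BJ)/def2-SVP are 19.2 kcal/mol for the trifluoromethyl member and 17.9 kcal/mol for the hydrogen member, a gap of 1.3 kcal/mol with the hydrogen member as the lower.

At ωB97M-V/def2-TZVP the barrier is 24.4 kcal/mol for the trifluoromethyl member and 22.2 kcal/mol for the hydrogen member: the hydrogen member has the lower barrier, by 2.2 kcal/mol.

Between B3LYP-D3(BJ)/def2-SVP and ωB97M-V/def2-TZVP the two barriers move by +5.2 kcal/mol (the trifluoromethyl member) and +4.3 kcal/mol (the hydrogen member): the gap (the hydrogen member's barrier less the trifluoromethyl member's) goes from -1.3 kcal/mol to -2.2 kcal/mol and so moves by 0.9 kcal/mol.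

Across 533 counted pairs of 315 reactions in this class, a single barrier moves by a median of 4.6 kcal/mol, the gap of a pair by a median of 0.6 kcal/mol, signs left aside; eight of ten gaps stay within 1.4 kcal/mol; among the 344 pairs with a called gap at B3LYP-D3(BJ)/def2-SVP the order is the same at ωB97M-V/def2-TZVP for 251, the other way round for 14 and too close to call for 79; the count takes in this pair too.

If a further pair of this class is in question, the estimate of the gap at ωB97M-V/def2-TZVP is the gap at B3LYP-D3(BJ)/def2-SVP, to within 1.4 kcal/mol in eight cases of ten; against a gap's 0.6 kcal/mol, a barrier's own median move is 4.6 kcal/mol: twice as much or more; these numbers leave aside how near either level comes to the truth.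

Here the gap moves by 0.9 kcal/mol, which is within the allowance of 1.4 kcal/mol; and the order stands: the lower barrier is the hydrogen member's at B3LYP-D3(BJ)/def2-SVP and at ωB97M-V/def2-TZVP.

How often such an estimate holds was counted on some computed cases of the class; for further cases it may hold less often.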